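`CC/[CH:7]=[N+:9](/C)[CH2-:8].CO/[CH:4]=[CH:5]/C`

Let us put one change on the board: the group on C7. We take the ethyl member, `CC/[CH:7]=[N+:9](/C)[CH2-:8].CO/[CH:4]=[CH:5]/C>>CC[C@H:7]1[N:9](C)[CH2:8][C@@H:4](OC)[C@@H:5]1C`, and set beside it the hydrogen member, whose dipole is `[CH2:7]=[N+:9]([CH2-:8])C`, with the same alkene `C/[CH:5]=[CH:4]/OC`. C7 carries an ethyl group in the one and a hydrogen atom in the other, and everything else stays as drawn. In this step two bonds form, C7-C5 and C8-C4, and a five-membered ring closes. The alkene bond C5-C4 drops to a single bond, and C7-N9 drops to a single bond too. The group we changed therefore stands on an atom that gains a bond.

That leaves us with some open questions. How high is the barrier in each member? Does the new group touch C7-C5, the bond at its own atom, and does C8-C4 at the other end of the dipole feel anything? What happens to the charge on C7, and where does the step end?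

We begin with the energies, and our convention is this: unless something else is named, an energy here is an electronic energy at ωB97M-V/def2-TZVP on geometries from B3LYP-D3(BJ)/def2-SVP in the gas phase and a barrier is counted from the separated molecules. The members are compared by their endo transition states, and the exo ones are left out. Endo and exo go by the alkene's methyl group here, and not by its ether group. In the calculation, going from the hydrogen member to the ethyl member raises the barrier in electronic energy above the separated molecules at ωB97M-V/def2-TZVP//B3LYP-D3(BJ)/def2-SVP in the gas phase by 1.7 kcal/mol, from 4.0 kcal/mol to 5.7 kcal/mol.

Now we go to the two transition states, with a note on terms: bond orders are Wiberg bond orders in the IAO basis and charges are IAO charges, at B3LYP-D3(BJ)/def2-SVP. As for their place on the path, the transition state is early in both members. We begin at the changed atom and take the ethyl member: C7-C5 at the transition state of the ethyl member, 2.35 Å, is shorter than C8-C4, 2.53 Å. As for progress, C7-C5 and C8-C4 are about equally far along at the transition state of the ethyl member. We turn to the hydrogen member: C7-C5 at the transition state of the hydrogen member, 2.36 Å, is shorter than C8-C4, 2.54 Å. As for progress there, C7-C5 and C8-C4 are about equally far along at the transition state of the hydrogen member.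

Setting the two side by side, we find that the two members are about the same in the C7-C5 distance, the C8-C4 distance, the charge on C8, the charge on C5 and the charge on C4, all at the transition state. Our eyes go back to the atom that carries the change. On that atom, the charge on C7 at the transition state of the ethyl member, -0.10 e, is more positive than that at the transition state of the hydrogen member, -0.27 e.

Where does each member end up? The computed answer is that the reaction energy in electronic energy between the separate, relaxed molecules of the two sides at ωB97M-V/def2-TZVP//B3LYP-D3(BJ)/def2-SVP in the gas phase for the ethyl member, -67.1 kcal/mol, is higher than that for the hydrogen member, -70.5 kcal/mol. We take one last look at the pair of barriers: in the calculation, the barrier in electronic energy above the separated molecules at B3LYP-D3(BJ)/def2-SVP in the gas phase for the hydrogen member, 0.8 kcal/mol, is lower than that for the ethyl member, 1.9 kcal/mol.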